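In the bicyclic reactant of `C[C@@H]1C[C@:3]2(C)[N:6]=[N:9][C@H:5]1[N:2]=[N:8]2>>C[C@@H]1C[C:3](C)=[N:6][N:9]=[CH:5]1.[N:2]#[N:8]`, the bridgehead C3 bears a methyl group and the bridgehead C5 a hydrogen. The step drawn here, read from left to right, is a retro-Diels-Alder loss of dinitrogen from the bicyclic adduct of an azine and an alkene. Three bridges of two atoms each join these carbons. One consists of N6 and N9, double-bonded to each other, with N6 on C3 and N9 on C5. Another consists of N2 and N8, also double-bonded to each other, with N8 on C3 and N2 on C5. The third is all carbon: a methylene group on C3 and, on C5, a ring carbon that carries a second methyl group. C3-N8 and N2-C5 break, and the nitrogen pair leaves as dinitrogen, `[N:2]#[N:8]`, where N8-N2 rises to a triple bond. The other product is the six-membered ring `C[C:3]1=[N:6][N:9]=[CH:5][C@H](C)C1`: C3-N6 and C5-N9 each rise to a double bond, and N9-N6 drops to a single bond. C3 and C5 are now doubly bonded ring carbons, C3 with its methyl group and C5 with its hydrogen. Counted from the reactant at its lowest located minimum: electronic energies, gas phase, geometries from B3LYP-D3(BJ)/def2-SVP throughout. This step's barrier is 9.6 kcal/mol at B3LYP/def2-SVP and 9.9 kcal/mol at B3LYP-D3(BJ)/def2-SVP: it moves by +0.3 kcal/mol. Its class, 376 steps computed alike, has a median of +0.3 kcal/mol for that change, with eight of ten from +0.1 kcal/mol to +0.6 kcal/mol: this step lies inside that span. In the median the class hardly moves, by +0.3 kcal/mol: what matters is the allowance; the barrier at B3LYP-D3(BJ)/def2-SVP of a next step computed alike is estimated by its barrier at B3LYP/def2-SVP with the class's median added, give or take 0.3 kcal/mol: it held in eight of ten or more of these steps. This step itself: 9.6 kcal/mol at B3LYP/def2-SVP against 9.9 kcal/mol at B3LYP-D3(BJ)/def2-SVP, 0.3 kcal/mol apart; with the median added 9.9 kcal/mol, 0.0 kcal/mol apart: within the allowance. The 376 steps counted include this step.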